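Before any number is trusted, it pays to see what the drawings alone say. The first reactant is `CC(=O)[C:1]#[N+:8][N-:2]C`. In it C1 carries an acetyl group and is drawn with a triple bond to N8, which bears the formal positive charge. N8 is joined in turn to N2, which bears the formal negative charge and a methyl group. The second reactant is `N#C[C:4]#[CH:3]`, an alkyne. Its C4 carries a cyano group, and its C3 carries only a hydrogen. The product is `CC(=O)[c:1]1[n:8][n:2](C)[cH:3][c:4]1C#N`, a five-membered ring holding two nitrogen atoms side by side.

Which bonds must change to get from one side to the other? C1-C4 forms, and N2-C3 forms. These two close the ring, so the carbon with the acetyl group ends up next to the carbon with the cyano group, and the nitrogen with the methyl group ends up next to the carbon with the hydrogen. The triple bonds drawn for C1-N8 and C4-C3 appear in the product as ring bonds.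

That is all the drawings tell. What remains open? Where on the path does the transition state lie? How high is it? How long are the two new bonds there, and how much bonding do they already hold? Does the path run through in one go, or does it pause somewhere?

To speak of bonding at all, a measure has to be fixed: by bond order is meant the Wiberg bond order in the IAO basis, by charge the IAO charge. An energy likewise needs a convention, and here barriers are counted from the complex of the two partners; unless something else is named they are given in electronic energy, in the gas phase, at B3LYP-D3(BJ)/def2-SVP.

Take the shape of the path to begin with. In the calculation, the path has a single stage. Then the place of the saddle point needs to be known: the transition state comes at 24% of the stretch of the path in which the bonds change, and judged by how far the bond changes have come, the transition state is early.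

What do the two contacts between the partners look like at that place, and what does it cost to be there? The computed path shows that at 24% of the stretch of the path in which the bonds change the electronic energy at B3LYP-D3(BJ)/def2-SVP in the gas phase is 7.8 kcal/mol above the complex of the two partners, with C1-C4 at 2.54 Å (bond order 0.16), N2-C3 at 2.15 Å (0.28).

How high is the climb, then, counted as a barrier? The optimised structures yield a barrier in electronic energy above the complex of the two partners at B3LYP-D3(BJ)/def2-SVP in the gas phase that comes to 7.8 kcal/mol. What does a second method say? It comes out with a barrier in electronic energy above the complex of the two partners at ωB97M-V/def2-TZVP//B3LYP-D3(BJ)/def2-SVP in the gas phase that comes to 9.9 kcal/mol.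

Past the saddle point, the thing to know is where each new bond passes the midpoint of its own change. For the carbon-nitrogen contact, N2-C3 reaches half of its change at 49% of the stretch of the path in which the bonds change. For the carbon-carbon contact, C1-C4 reaches half of its change at 60% of that stretch.

One question is left. Toward the product end of the stretch, what are the lengths of the two ring-closing bonds, what bond orders do they carry, and where does the energy stand? There the ring is the thing to look at: at 77% of the stretch of the path in which the bonds change the electronic energy at B3LYP-D3(BJ)/def2-SVP in the gas phase is 47.3 kcal/mol below the complex of the two partners, with C1-C4 at 1.88 Å (bond order 0.87), N2-C3 at 1.51 Å (1.08).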